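`Cl[C:5]#[N+:2][O-:1].C/[N:7]=[CH:8]/CC(F)(F)F>>C[N:7]1[C:5](Cl)=[N:2][O:1][C@@H:8]1CC(F)(F)F`

`[CH:5]#[N+:2][O-:1].C/[N:7]=[CH:8]/CC(F)(F)F>>C[N:7]1[CH:5]=[N:2][O:1][C@@H:8]1CC(F)(F)F`

Each of the two reactions drawn here, read from left to right, is a 1,3-dipolar cycloaddition of a nitrile oxide to an imine.

The chloro member has a chlorine on C5 and the hydrogen member has a hydrogen there; that is the one change between the two drawings. C5 is the carbon end of the nitrile oxide: it is triple-bonded to N2, which carries the formal plus charge, and N2 is single-bonded to O1, which carries the formal minus charge. The partner in both members is the same imine. Its N7 bears a methyl group and is double-bonded to C8, and C8 bears one hydrogen and a methylene that ends in a trifluoromethyl group. Two bonds form: C5-N7 and O1-C8. N7-C8 drops to a single bond, and C5-N2, triple in the nitrile oxide, is a double bond in the product. No bond breaks outright. The changed group sits directly on a reacting atom: C5 is one end of the new C5-N7 bond. Each product is a neutral five-membered ring running O1, N2, C5, N7, C8 and back to O1. The chlorine or the hydrogen stays on C5, the methyl stays on N7, and C8 keeps its hydrogen and its side chain as a stereocentre.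

Every barrier below is an electronic energy in the gas phase; a gap is called only where it is larger than 1.0 kcal/mol; one set of geometries, from B3LYP-D3(BJ)/def2-SVP, serves both levels; for either member a barrier is the height above the separated molecules.

The chloro member's barrier stands at 9.6 kcal/mol and the hydrogen member's at 14.6 kcal/mol at B3LYP/def2-SVP; the gap is 5.0 kcal/mol, and the lower barrier is the chloro member's.

The barriers at B3LYP-D3(BJ)/def2-SVP are 2.9 kcal/mol for the chloro member and 9.0 kcal/mol for the hydrogen member: the two lie 6.1 kcal/mol apart, and the chloro member has the lower barrier.

From B3LYP/def2-SVP to B3LYP-D3(BJ)/def2-SVP the chloro member's barrier moves by -6.7 kcal/mol and the hydrogen member's by -5.6 kcal/mol; the gap, the hydrogen member's barrier less the chloro member's, goes from +5.0 kcal/mol to +6.1 kcal/mol: a move of 1.1 kcal/mol.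

For the 70 pairs counted in this class, which 61 reactions make up, the median size of a barrier's move is 7.5 kcal/mol, that of a gap's move 1.1 kcal/mol; 1.8 kcal/mol or less holds for eight of ten gaps; of the 50 pairs whose gap is called at B3LYP/def2-SVP, the order is kept at B3LYP-D3(BJ)/def2-SVP by 47, turned round by none and too close to call for 3; this pair is among those counted.

Turning to a further pair of the class, the estimate of the gap at B3LYP-D3(BJ)/def2-SVP is the gap at B3LYP/def2-SVP, to within 1.8 kcal/mol in eight cases of ten; a single barrier is another matter: its median move, 7.5 kcal/mol, is at least twice the gap's, 1.1 kcal/mol; what is counted is how the change of level carries through a pair, not the error of either level.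

This pair's own move of the gap, 1.1 kcal/mol, lies within the 1.8 kcal/mol of eight in ten; the pair's order holds: the chloro member has the lower barrier at B3LYP/def2-SVP and at B3LYP-D3(BJ)/def2-SVP.

How often such an estimate holds was counted on some computed cases of the class; for further cases it may hold less often.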